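`CC(=O)/[CH:1]=[N+:3](/C)[O-:2].C1[CH:4]=[CH:9]1`

The question: what changes between the two sides of this step, and does the step go with its class?

An acetyl group sits on C1 of the first molecule, `CC(=O)/[CH:1]=[N+:3](/C)[O-:2]`, and C1 also holds one hydrogen and is joined by a double bond to N3, which carries a methyl group and O2. The second molecule, `C1[CH:4]=[CH:9]1`, is cyclopropene: C4 and C9 each hold one hydrogen, are joined by a double bond, and share one methylene group, which closes a three-membered ring. The right-hand side is `CC(=O)[C@@H:1]1[N:3](C)[O:2][C@@H:9]2C[C@H:4]12`. As drawn, from left to right, this step is a 1,3-dipolar cycloaddition of a nitrone to an alkene.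

In the first molecule N3 bears a formal positive charge and O2 a formal negative charge; the product carries neither. Two bonds form: C1-C4 forms between the carbon with the acetyl group and one alkene carbon, and O2-C9 forms between the oxygen and the other alkene carbon. C1-N3 drops to a single bond, and C4-C9 drops to a single bond. In the product, C1, N3, O2, C9 and C4 make up a five-membered ring, which shares C4-C9 with the three-membered ring. C1, C4 and C9 are stereocentres in the product, each drawn with a set configuration.

One set of geometries, optimised at B3LYP-D3(BJ)/def2-SVP, serves both levels; all energies are electronic energies in the gas phase; by reaction energy is meant the difference between the separate, relaxed molecules of the two sides. From M06-2X/def2-TZVP to ωB97M-V/def2-TZVP this step's reaction energy goes from -54.3 kcal/mol to -56.8 kcal/mol, a shift of -2.5 kcal/mol. For this class (482 counted steps), the median shift is -1.6 kcal/mol, with eight of ten between -2.5 kcal/mol and -0.8 kcal/mol; this step, one of those counted, lies at the lower end of that span. For a further step in this class, the class's rule gives that step's reaction energy at ωB97M-V/def2-TZVP as the one at M06-2X/def2-TZVP less 1.6 kcal/mol, with a margin of 0.9 kcal/mol (how far that span reaches from its median); it is the shift's spread that the margin measures: how near either level comes to the true value is another matter. Worked on this step, -54.3 kcal/mol less 1.6 kcal/mol makes -55.9 kcal/mol; at ωB97M-V/def2-TZVP the calculation gives -56.8 kcal/mol, 0.9 kcal/mol away, inside the margin.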